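Which bonds does this step make, and what sits at its reacting atoms? On the left, `C[c:2]1[cH:5][cH:7]c(=O)o[cH:6]1` carries a hydrogen on C7, next to the carbonyl carbon, and a hydrogen on C6, next to the ring oxygen, with a methyl group on C2, the neighbour of C6; beside it, `C[C:4]#[C:8]C(F)(F)F` carries a methyl group on C4 and a trifluoromethyl group on C8. On the right stands `C[C:2]1=[CH:5][C@H:7]2C(=O)O[C@@H:6]1[C:4](C)=[C:8]2C(F)(F)F`. The step drawn here, read from left to right, is a Diels-Alder reaction of a 2-pyrone with an alkyne. The pyrone is a six-membered ring of C2, C5, C7, the carbonyl carbon, the ring oxygen and C6. The alkyne is an open chain whose triple bond joins C4 and C8. Two bonds are new on the product side: C7-C8 forms between the ring carbon beside the carbonyl group and the alkyne carbon with the trifluoromethyl group, and C6-C4 forms between the ring carbon beside the oxygen and the alkyne carbon with the methyl group. No drawn bond breaks outright. C7-C5 drops to a single bond, as does C2-C6, and C5-C2 rises to a double bond. C8-C4, triple on the left, is double on the right. In the product, C6 and C7 each have four single bonds, one of them to hydrogen, and three bridges of two atoms link them: C2 and C5, C4 and C8, and the ring oxygen and the carbonyl carbon. A reaction energy is the difference between the separate, relaxed molecules of the two sides; the comparison is of electronic energies in the gas phase; one set of geometries, optimised at B3LYP-D3(BJ)/def2-SVP, serves both levels. This step's reaction energy reads -31.7 kcal/mol at B3LYP/def2-SVP and -41.2 kcal/mol at B3LYP-D3(BJ)/def2-SVP; the shift is -9.5 kcal/mol. Within the class, over 389 counted steps, the same change of level shifts the reaction energy by -9.0 kcal/mol in the median, by -10.6 kcal/mol to -7.8 kcal/mol in eight of ten; this step, one of those counted, lies inside that span. Given a further step of the class, take 9.0 kcal/mol off its reaction energy at B3LYP/def2-SVP to estimate the one at B3LYP-D3(BJ)/def2-SVP, with a margin of 1.6 kcal/mol, that span's farthest reach from its median; such a margin covers the move from one level to the other and says nothing of the error left at the second. Worked on this step, -31.7 kcal/mol less 9.0 kcal/mol makes -40.7 kcal/mol, against -41.2 kcal/mol at B3LYP-D3(BJ)/def2-SVP; 0.5 kcal/mol apart, inside the margin.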